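The step as drawn is `C/[CH:3]=[C:4](\N)[CH:9](C)[OH:1]>>C[CH:3]([OH:1])/[C:4](N)=[CH:9]\C`. At the first sight of these structures the forecaster thought of symmetry. The forecaster reasoned that reactant and product were both secondary allylic alcohols with the same substituents. The step should then be essentially thermoneutral, and the two halves of the path should mirror each other.

The drawing itself gives the atoms. In the reactant C3 carries a methyl group and a double bond to C4, C4 carries the amino group, and C9 carries a methyl group and the oxygen O1. In the product O1 sits on C3 and the double bond joins C4 to C9. So C3-O1 forms, C9-O1 breaks, C4-C3 drops to a single bond and C9-C4 rises to a double bond.

Such a mirror should place the oxygen roughly midway between C3 and C9, bridging over C4. The forming and breaking bonds should have nearly equal lengths. The forecaster judged the amino group on C4 to be the decisive substituent. As O1 pulled away from C9 with its electron pair, positive charge should develop on the three-carbon unit, and the forecaster mistakenly expected the nitrogen lone pair to delocalize into that charge, though the nitrogen sits on the middle carbon, where an allyl cation's empty nonbonding orbital has a node. On that premise the forecaster pictured a strongly polarized transition state close to a hydroxide ion bridging a nitrogen-stabilized allyl cation. A purely orbital-controlled shift would be very costly, and this ion-pair character should spare much of that cost. Pulling a hydroxide off a cation should still carry an electrostatic cost even in a tight ion pair. The forecaster concluded that the barrier would remain above anything reachable thermally yet below the demand of an unassisted forbidden shift.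

For the geometry the forecaster pictured an oxygen with partial bonds to both ends of the three-carbon cation. Each carbon-oxygen distance should be stretched beyond a normal single bond, with only a trivial asymmetry from the methyl environments. The forecaster concluded that the transition state would be central since the energetics were near-degenerate.

The calculation locates a saddle point with a single imaginary frequency of 524i cm-1, and the path has a single stage. At this saddle point O1, C3, C4 and C9 form a ring of four atoms. How high does it stand? The level is ωB97M-V/def2-TZVP//B3LYP-D3(BJ)/def2-SVP in the gas phase and the energies are given in electronic energy, unless something else is named; a barrier is counted from the minimum at the reactant end of the path. Keeping the structures of the saddle point and of the minima on both sides as B3LYP-D3(BJ)/def2-SVP gave them, the barrier in electronic energy above the minimum at the reactant end of the path in the gas phase is 72.5 kcal/mol at B3LYP-D3(BJ)/def2-SVP, 77.6 kcal/mol at M06-2X/def2-TZVP and 72.6 kcal/mol at ωB97M-V/def2-TZVP. The blind forecast of 36.0 kcal/mol for the barrier in electronic energy above the minimum at the reactant end of the path at ωB97M-V/def2-TZVP//B3LYP-D3(BJ)/def2-SVP in the gas phase lies 36.6 kcal/mol under the calculated value.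

Now the two carbon-oxygen bonds. On the side of the leaving oxygen the structures show C9-O1 measuring 1.41 Å at the reactant end of the path and C9-O1 measuring 2.24 Å at the transition state. The forecast of 2.05 Å for C9-O1 is 0.19 Å shorter than the calculated value. On the side of the new bond the optimised structures give C3-O1 measuring 1.43 Å at the product end of the path and C3-O1 measuring 2.23 Å at the transition state. The forecast of 2.05 Å for C3-O1 is 0.18 Å shorter than the calculated value. C3-O1 at the transition state, 2.23 Å, and C9-O1, 2.24 Å, are about the same.

The charges are IAO charges and the bond orders are of Wiberg's kind, in the IAO basis, at B3LYP-D3(BJ)/def2-SVP. The saddle point has a C3-O1 bond order of 0.37 at the transition state and a C9-O1 bond order of 0.36. The carbon framework carries a C4-C3 bond order of 1.38 and a C9-C4 bond order of 1.40. C3-O1 has made 39% of its change in bond order, and C9-O1 has made 63% of its change in bond order. At the transition state, C9-O1 is further along than C3-O1. In the motion across the saddle point, C3-O1 makes up 42% of the stretching of the two forming and breaking bonds in the imaginary mode and C9-O1 makes up 58% of the stretching of the two forming and breaking bonds in the imaginary mode. The two forming and breaking bonds have made 51% of their change in bond order on average at the transition state. The blind forecast that the transition state would be central holds: the saddle point is central.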